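`CC(C)[C:5]([C:2]1=[C:7]([CH3:1])CCC1)=[O:4]>>CC(C)/[C:5](=[C:2]1\CCC[C:7]1=[CH2:1])[OH:4]`

`c1cncc([C:5]([C:2]2=[C:7]([CH3:1])CCC2)=[O:4])c1>>c1cncc(/[C:5](=[C:2]2\CCC[C:7]2=[CH2:1])[OH:4])c1`

As drawn, from left to right, either reaction is a [1,5] sigmatropic shift of hydrogen from a methyl group, cis to the carbonyl group, to the oxygen of an enone or enal, giving a dienol.

The two structures differ at one place, the group on the carbonyl carbon C5: an isopropyl group in the isopropyl member, a 3-pyridyl group in the 3-pyridyl member. Everything else in the drawing is the same. Each reactant is built on a five-membered carbon ring with one double bond in the ring. In both members that double bond is C7-C2; C2 carries the carbonyl carbon C5 with its oxygen O4, and C7 carries the methyl carbon C1, which holds the hydrogen H1. In both reactions H1-C1 breaks and H1-O4 forms. C1-C7 rises to a double bond, C7-C2 drops to a single bond, C2-C5 rises to a double bond, and C5-O4 drops to a single bond. The varied group is bonded directly to C5, an atom inside the reacting chain that keeps the same neighbours from reactant to product. In the isopropyl member C5 is attached to the central carbon of the isopropyl group, which carries two methyl groups. In the 3-pyridyl member C5 is attached to a ring carbon of the pyridine, one carbon away from the ring nitrogen. In each product O4 carries the former H1, C5 is double-bonded to the ring carbon C2, and C1 is a methylene end on C7.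

A barrier means, for both members, the height above the reactant at its lowest located minimum; which barrier is the lower is said only for gaps over 1.0 kcal/mol; both kinds of energy rest on the geometries computed at B3LYP-D3(BJ)/def2-SVP, and the harmonic frequencies are computed there too; the level B3LYP-D3(BJ)/def2-SVP and the gas phase apply to every barrier here; the zero-point-corrected energy is the electronic energy plus the zero-point energy of the harmonic vibrations.

In electronic energy, the isopropyl member has a barrier of 29.2 kcal/mol and the 3-pyridyl member one of 27.3 kcal/mol; the 3-pyridyl member's is the lower by 1.9 kcal/mol.

The isopropyl member's barrier stands at 26.5 kcal/mol and the 3-pyridyl member's at 24.5 kcal/mol in the zero-point-corrected energy; the 3-pyridyl member's is the lower by 2.0 kcal/mol.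

Between electronic energy and the zero-point-corrected energy the two barriers move by -2.7 kcal/mol (the isopropyl member) and -2.8 kcal/mol (the 3-pyridyl member): the gap (the 3-pyridyl member's barrier less the isopropyl member's) goes from -1.9 kcal/mol to -2.0 kcal/mol and so moves by 0.1 kcal/mol.

Across 93 counted pairs of 86 reactions in this class, a single barrier moves by a median of 2.6 kcal/mol, the gap of a pair by a median of 0.1 kcal/mol, signs left aside; eight of ten gaps stay within 0.1 kcal/mol; where the gap is called in electronic energy, in 36 pairs, the order holds in the zero-point-corrected energy in 34, turns in none and is too close to call in 2; this pair is one of those counted.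

Turning to a further pair of the class, what the gap is in electronic energy serves as the estimate in the zero-point-corrected energy, and eight of ten stay within 0.1 kcal/mol of that; against a gap's 0.1 kcal/mol, a barrier's own median move is 2.6 kcal/mol: twice as much or more; none of these numbers says how accurate the harmonic treatment is.

Worked on this pair: a move of 0.1 kcal/mol, within the allowance of 0.1 kcal/mol; and the order stands: the lower barrier is the 3-pyridyl member's in electronic energy and in the zero-point-corrected energy.

How often such an estimate holds was counted on some computed cases of the class; for further cases it may hold less often.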